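Take nothing on trust, and start with what the drawing can vouch for. The reactant is `CC(=O)c1ccc[c:4]2c1[c:9]([C:10](=[O:6])[O-:3])[n:2][o:7]2`. A five-membered ring is fused to a six-membered ring. The ring that holds the nitrogen runs through C9, N2, O7, C4 and one further carbon, and C4 also belongs to the benzene ring. C9 carries the carboxylate group: C10 is bonded to C9, O6 is drawn double to C10, O3 is drawn single to C10, and O3 bears the negative charge. That further carbon is bonded to C9 and to the ring carbon that bears the acetyl group.

The whole change as drawn is `CC(=O)c1ccc[c:4]2c1[c:9]([C:10](=[O:6])[O-:3])[n:2][o:7]2>>CC(=O)c1ccc[c:4]([O-:7])c1[C:9]#[N:2].[C:10](=[O:6])=[O:3]`. As drawn, from left to right, this step is a Kemp decarboxylation, in which a 1,2-benzisoxazole-3-carboxylate loses carbon dioxide in one step as the N-O bond breaks.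

Two bonds break, C10-C9 and N2-O7. On the right, `CC(=O)c1ccc[c:4]([O-:7])c1[C:9]#[N:2]` has C9 triple-bonded to N2, and O7 is a negatively charged oxygen on C4. C10 departs with O6 and O3 as `[O:6]=[C:10]=[O:3]`, and O3-C10 rises to a double bond.

The drawing supplies lengths and energies for none of this; those must come from the calculation, and its terms need stating. Energies are given in electronic energy at B3LYP-D3(BJ)/ma-def2-SVP (with p functions on hydrogen) in a conductor-like polarizable continuum model of acetonitrile, unless something else is named, and a barrier is counted from the minimum at the reactant end of the path; the geometries were optimised in that medium too. The charges are IAO charges and the bond orders are of Wiberg's kind, in the IAO basis. The path runs in one stage.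

Look at C10-C9 and N2-O7 on the climb: how long are they at a given point, and what does that point cost? 27% into the stretch of the path in which the bonds change, the electronic energy at B3LYP-D3(BJ)/ma-def2-SVP (with p functions on hydrogen) in a conductor-like polarizable continuum model of acetonitrile stands at 16.0 kcal/mol above the minimum at the reactant end of the path; C10-C9 is 1.68 Å long (bond order 0.74), N2-O7 is 1.78 Å long (0.73).

C9 is the atom to watch next, bonded as it is to both N2 and C10. Where does the transition state lie? The transition state comes at 53% of the stretch of the path in which the bonds change.

How high does it stand? The calculation finds a barrier in electronic energy above the minimum at the reactant end of the path at B3LYP-D3(BJ)/ma-def2-SVP (with p functions on hydrogen) in a conductor-like polarizable continuum model of acetonitrile that comes to 22.5 kcal/mol. Beside it stands a barrier in electronic energy above the minimum at the reactant end of the path at ωB97M-V/def2-TZVP//B3LYP-D3(BJ)/ma-def2-SVP (with p functions on hydrogen) in a conductor-like polarizable continuum model of acetonitrile that comes to 29.1 kcal/mol.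

How far have the bond changes come at that point? Judged by how far the bond changes have come at the transition state, 57% on average (under 40% early, over 60% late), the transition state is central; the per cent of the stretch says where it lies on the way, which is another measure.

On the other side of the transition state, what are the lengths of C10-C9 and N2-O7, and what is the energy? 99% into the stretch of the path in which the bonds change, the electronic energy at B3LYP-D3(BJ)/ma-def2-SVP (with p functions on hydrogen) in a conductor-like polarizable continuum model of acetonitrile stands at 6.1 kcal/mol above the minimum at the reactant end of the path; C10-C9 is 2.35 Å long (bond order 0.06), N2-O7 is 2.44 Å long (0.06).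

At 99% of that stretch the path is not yet at its end: the energy there lies 29.3 kcal/mol above the minimum at the product end of the path. The step as a whole has a reaction energy of -23.2 kcal/mol in electronic energy between the minima at the two ends of the path at B3LYP-D3(BJ)/ma-def2-SVP (with p functions on hydrogen) in a conductor-like polarizable continuum model of acetonitrile.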